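Student: Where along the path does this four-membered lactam come apart, and how high is the climb?

Start with what the drawing shows. The reactant is `CC(C)(C)[C@@H:4]1[CH2:9][N:7](C)[C:2]1=O`. It is a ring of four atoms: the carbonyl carbon C2, the nitrogen N7, the methylene carbon C9 and the carbon C4. C4 carries a tert-butyl group and one hydrogen. N7 carries a methyl group. C2 carries the carbonyl oxygen. The products are the isocyanate `C[N:7]=[C:2]=O` and the alkene `CC(C)(C)[CH:4]=[CH2:9]`. To get there, C4-C2 breaks and C9-N7 breaks. C4-C9 rises to a double bond, and N7-C2 rises to a double bond as well.

What would one say from the structures alone? A forecaster who saw no number tried this. The forecaster reasoned that N7 already shares some double-bond character with C2. It reasoned that the tert-butyl group should support radical or cationic character growing at C4. From both points the forecaster concluded that C4-C2 would stretch ahead of C9-N7. The forecaster pictured an open-chain arrangement in which the alkene would still be missing. It thought that the second bond would go after the saddle with no minimum in between, so the path should run through a single transition state in two stages. The forecaster argued that isocyanate and alkene would be recovered only toward the end, so the transition state should be late. The forecaster judged that breaking two ring bonds would be costly, with relief from opening the ring expected to offset part of the cost.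

Now walk the path itself. Two conventions come beforehand. For the energies: unless something else is named, an energy here is an electronic energy at B3LYP-D3(BJ)/def2-SVP in the gas phase, and a barrier is counted from the minimum at the reactant end of the path. For the bonding: the charges are IAO charges and the bond orders are of Wiberg's kind, in the IAO basis.

Look at the two ring bonds in the middle of the bond-changing stretch and compare how each stands there. 50% into the stretch of the path in which the bonds change, the electronic energy at B3LYP-D3(BJ)/def2-SVP in the gas phase stands at 58.7 kcal/mol above the minimum at the reactant end of the path; C4-C2 is 1.68 Å long (bond order 0.69), C9-N7 is 2.26 Å long (0.37). On the sequence: the blind forecast that C4-C2 would change before C9-N7 along the path does not hold: along the path C9-N7 changes before C4-C2.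

The next question is where the top of the profile sits. The transition state lies at 58% of the stretch of the path in which the bonds change. As for its character, the blind forecast that the transition state would be late does not hold: judged by how far the bond changes have come, the transition state is central.

How high is that top? The path's own profile peaks with a barrier of 59.6 kcal/mol in electronic energy above the minimum at the reactant end of the path at B3LYP-D3(BJ)/def2-SVP in the gas phase. A single-point energy on the same geometries yields a barrier of 61.0 kcal/mol in electronic energy above the minimum at the reactant end of the path at ωB97M-V/def2-TZVP//B3LYP-D3(BJ)/def2-SVP in the gas phase. The blind forecast of 55.0 kcal/mol for the barrier in electronic energy above the minimum at the reactant end of the path at B3LYP-D3(BJ)/def2-SVP in the gas phase came out 4.6 kcal/mol too low.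

Beyond the saddle, look again at the same two bonds and ask what remains of each. 76% into the stretch of the path in which the bonds change, the electronic energy at B3LYP-D3(BJ)/def2-SVP in the gas phase stands at 54.2 kcal/mol above the minimum at the reactant end of the path; C4-C2 is 2.02 Å long (bond order 0.27), C9-N7 is 2.43 Å long (0.05). Concerning the overall form of the path, the blind forecast that the path would run in two stages does not hold: the path runs in one stage.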